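The question is what each change of level does to the barrier of the step `O=[N+]([O-])c1cccc([C:4](=[O:7])[N-:5][N+:1]#[C:2]c2ccccc2)c1>>O=[N+]([O-])c1cccc(-[c:4]2[o:7][c:2](-c3ccccc3)[n:1][n:5]2)c1`, and how high that barrier stands at each level.

The answer starts from the structures. C2 carries a phenyl ring and, as drawn, a triple bond to N1. N1 bears a positive charge and is joined to N5, which bears a negative charge. N5 is bonded to the carbonyl carbon C4, and C4 also carries O7 and a benzene ring with a nitro group in the meta position. So O7 and C2 stand at the two ends of a chain of five atoms, and C2-O7 forms. The product as drawn holds a five-membered ring with two nitrogen atoms and one oxygen atom, and the phenyl ring and the nitrophenyl group sit on its two carbon atoms. In that drawing, C4-O7 drops to a single bond, N1-C2 drops to a double bond and N5-C4 rises to a double bond.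

As drawn, from left to right, this step is a ring closure of an N-acyl nitrile imine to a 1,3,4-oxadiazole.

The level is B3LYP-D3(BJ)/def2-SVP in the gas phase and the energies are given in electronic energy, unless something else is named; a barrier is counted from the reactant at its lowest located minimum. The saddle point and the minima on both sides were optimised at B3LYP-D3(BJ)/def2-SVP, and each other level named here is a single point on those geometries. What does going to each of these levels do to the barrier of this one saddle point?

The shifts come method by method, beginning with a change of basis set alone. In electronic energy in the gas phase, the change from B3LYP-D3(BJ)/def2-SVP to B3LYP-D3(BJ)/6-31G(d)//B3LYP-D3(BJ)/def2-SVP lowers the barrier, counted from the reactant at its lowest located minimum, by 2.0 kcal/mol. Next comes a second method, in two basis sets. In electronic energy in the gas phase, the change from B3LYP-D3(BJ)/def2-SVP to M06-2X/6-311+G(d,p)//B3LYP-D3(BJ)/def2-SVP raises the barrier, counted from the reactant at its lowest located minimum, by 1.5 kcal/mol. In electronic energy in the gas phase, the change from B3LYP-D3(BJ)/def2-SVP to M06-2X/def2-TZVP//B3LYP-D3(BJ)/def2-SVP raises the barrier, counted from the reactant at its lowest located minimum, by 1.9 kcal/mol. A third method closes the series. In electronic energy in the gas phase, the change from B3LYP-D3(BJ)/def2-SVP to PBE0-D3(BJ)/def2-TZVP//B3LYP-D3(BJ)/def2-SVP moves the barrier, counted from the reactant at its lowest located minimum, by 0.0 kcal/mol, which counts as about the same.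

How high, then, is the barrier itself at each level? The barrier in electronic energy above the reactant at its lowest located minimum in the gas phase, always with the saddle point and the minima on both sides as optimised at B3LYP-D3(BJ)/def2-SVP, comes to 7.1 kcal/mol at B3LYP-D3(BJ)/def2-SVP, 5.1 kcal/mol at B3LYP-D3(BJ)/6-31G(d), 8.6 kcal/mol at M06-2X/6-311+G(d,p), 9.1 kcal/mol at M06-2X/def2-TZVP and 7.1 kcal/mol at PBE0-D3(BJ)/def2-TZVP.

What remains is the energy between the two sides of the step. For the step as a whole, the calculation gives a reaction energy of -30.8 kcal/mol in electronic energy between the separate, relaxed molecules of the two sides at B3LYP-D3(BJ)/def2-SVP in the gas phase. The next two entries are a reaction energy of -34.1 kcal/mol in electronic energy between the separate, relaxed molecules of the two sides at B3LYP-D3(BJ)/6-31G(d)//B3LYP-D3(BJ)/def2-SVP in the gas phase and a reaction energy of -35.8 kcal/mol in electronic energy between the separate, relaxed molecules of the two sides at M06-2X/6-311+G(d,p)//B3LYP-D3(BJ)/def2-SVP in the gas phase. The series closes with a reaction energy of -35.9 kcal/mol in electronic energy between the separate, relaxed molecules of the two sides at M06-2X/def2-TZVP//B3LYP-D3(BJ)/def2-SVP in the gas phase and a reaction energy of -35.8 kcal/mol in electronic energy between the separate, relaxed molecules of the two sides at PBE0-D3(BJ)/def2-TZVP//B3LYP-D3(BJ)/def2-SVP in the gas phase.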